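What sits on and around the reacting atoms in `CCC(=O)[C:8]([N:5](C)[CH2:4][CH:2]=[CH2:1])=[CH2:3]>>CCC(=O)/[C:8](=[N:5]/C)[CH2:3][CH2:1][CH:2]=[CH2:4]`? N5 carries a methyl group and stands between C8 and C4. C4 is the methylene end of an allyl group that runs on through C2 to the terminal C1. C8 carries the ketone group and the terminal methylene C3. What must change? C3-C1 forms and N5-C4 breaks. C8-N5 rises to a double bond, C4-C2 rises to a double bond, C3-C8 drops to a single bond and C2-C1 drops to a single bond. The step drawn here, read from left to right, is a Claisen-type [3,3]-sigmatropic rearrangement of an allyl vinyl or allyl aryl ether, sulfide or amine. At the transition state the reacting atoms form a ring of six atoms, in the chair shape.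

What might the structures alone say about the height of the climb? The forecaster reasoned that the nitrogen lone pair would make C3 a good nucleophilic end. It reasoned that the breaking carbon-nitrogen bond would be weaker than a carbon-carbon bond. Both should lower the barrier relative to an all-carbon rearrangement. The forecaster expected a cost on the other side, with a supposed conjugation between nitrogen and ketone partly lost at the transition state, but that premise is mistaken: both groups sit on C8, so the nitrogen lone pair delocalises onto C3 and not into the ketone. The forecaster concluded that the barrier should stand somewhat above that of a simple nitrogen-allyl case. For the reaction energy, the forecaster argued that a carbon-carbon sigma bond and a carbon-nitrogen pi bond should outweigh the bonds given up. It expected the loss of the conjugation it had assumed in the reactant to trim the driving force, and it expected a downhill step overall.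

A sceptic first asks what any number refers to. The level is ωB97M-V/def2-TZVP//B3LYP-D3(BJ)/def2-SVP in the gas phase and the energies are given in electronic energy, unless something else is named; a barrier is counted from the reactant at its lowest located minimum. How high, then, is the saddle point? The calculation arrives at a barrier of 33.1 kcal/mol in electronic energy above the reactant at its lowest located minimum at ωB97M-V/def2-TZVP//B3LYP-D3(BJ)/def2-SVP in the gas phase. The blind forecast of 31.0 kcal/mol for the barrier in electronic energy above the reactant at its lowest located minimum at ωB97M-V/def2-TZVP//B3LYP-D3(BJ)/def2-SVP in the gas phase lies 2.1 kcal/mol under the calculated value.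

Is that the only figure one may call the barrier? Each kind of energy has to be examined in turn. Zero-point energy is the vibrational energy that a molecule keeps even in its lowest state. With that term included, the saddle point stands at a barrier of 31.7 kcal/mol in electronic energy with zero-point energy above the reactant at its lowest located minimum at ωB97M-V/def2-TZVP//B3LYP-D3(BJ)/def2-SVP in the gas phase. The enthalpy scale brings a barrier of 31.2 kcal/mol in enthalpy above the reactant at its lowest located minimum at ωB97M-V/def2-TZVP//B3LYP-D3(BJ)/def2-SVP in the gas phase. Free energy comes next, with a barrier of 33.2 kcal/mol in free energy (harmonic, 1 atm) above the reactant at its lowest located minimum at ωB97M-V/def2-TZVP//B3LYP-D3(BJ)/def2-SVP in the gas phase. What does the treatment of the low modes do to this? The computed figure here is a barrier of 32.4 kcal/mol in free energy (low modes after Grimme, 1 atm) above the reactant at its lowest located minimum at ωB97M-V/def2-TZVP//B3LYP-D3(BJ)/def2-SVP in the gas phase. And the standard state? The two treatments come to a barrier of 33.2 kcal/mol in free energy (harmonic, 1 M) above the reactant at its lowest located minimum at ωB97M-V/def2-TZVP//B3LYP-D3(BJ)/def2-SVP in the gas phase and a barrier of 32.4 kcal/mol in free energy (low modes after Grimme, 1 M) above the reactant at its lowest located minimum at ωB97M-V/def2-TZVP//B3LYP-D3(BJ)/def2-SVP in the gas phase.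

From where is the count taken? The minimum at the reactant end of the path is a starting point of its own, and from there the calculation has a barrier of 33.1 kcal/mol in electronic energy above the minimum at the reactant end of the path at ωB97M-V/def2-TZVP//B3LYP-D3(BJ)/def2-SVP in the gas phase.

Where does the step lead? The step has a -11.4 kcal/mol reaction energy in electronic energy between the minima at the two ends of the path at ωB97M-V/def2-TZVP//B3LYP-D3(BJ)/def2-SVP in the gas phase. The path shows a -11.2 kcal/mol reaction energy in electronic energy between the minima at the two ends of the path at B3LYP-D3(BJ)/def2-SVP in the gas phase. The calculation also reports a -11.4 kcal/mol reaction energy in electronic energy between the separate, relaxed molecules of the two sides at ωB97M-V/def2-TZVP//B3LYP-D3(BJ)/def2-SVP in the gas phase. The blind forecast of -12.0 kcal/mol for the reaction energy in electronic energy between the separate, relaxed molecules of the two sides at ωB97M-V/def2-TZVP//B3LYP-D3(BJ)/def2-SVP in the gas phase lies 0.6 kcal/mol under the calculated value and counts as a hit.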